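`C[Si:3](C)(C)[C@H:5]1[CH:7]=[CH:8][CH:9]=[C:4]1[N+](=O)[O-]>>C[Si:3](C)(C)[C:4]1([N+](=O)[O-])[CH:5]=[CH:7][CH:8]=[CH:9]1`

`C[Si:3](C)(C)[C@@H:5]1[CH:7]=[CH:8][CH:9]=[C:4]1c1ccco1>>C[Si:3](C)(C)[C:4]1(c2ccco2)[CH:5]=[CH:7][CH:8]=[CH:9]1`

The two reactions drawn here belong to one class: read from left to right, each is a [1,5]-sigmatropic shift of a silyl group around a cyclopentadiene ring.

Same in both: the reactant is a cyclopentadiene with a trimethylsilyl group on its saturated ring carbon. That carbon is C5, which also bears a hydrogen; the silicon is Si3. The bond changes are shared by the two reactions. Si3-C4 forms and Si3-C5 breaks; C4 and C5 are ring neighbours. The ring's double bonds are redrawn in the same step: C5-C7 rises to a double bond, C9-C8 rises to a double bond, C4-C9 drops to a single bond and C8-C7 drops to a single bond. The one thing changed is the group on C4. In the nitro member it is a nitro group, bonded to C4 through nitrogen. In the 2-furyl member it is a 2-furyl group, a furan ring bonded to C4 through the carbon next to its oxygen. Either way the group sits directly on C4, an atom that gains a bond, and next to C5, the atom that loses one. Each product is again a cyclopentadiene: C4 is now its saturated ring carbon, bearing both the trimethylsilyl group and the group of that member, and C5 is a ring carbon with a hydrogen.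

Two barriers that lie 1.0 kcal/mol or less apart count as too close to call; the zero of both barriers is the reactant at its lowest located minimum; the energies in both media rest on the geometries optimised in the gas phase; the kind of energy and the level stay the same throughout: electronic energy, at B3LYP-D3(BJ)/def2-SVP.

For the nitro member the barrier in the gas phase is 15.8 kcal/mol, for the 2-furyl member it is 17.4 kcal/mol: the nitro member has the lower barrier, by 1.6 kcal/mol.

In a conductor-like polarizable continuum model of acetonitrile, the nitro member has a barrier of 16.3 kcal/mol and the 2-furyl member one of 17.4 kcal/mol; the nitro member's is the lower by 1.1 kcal/mol.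

Between the gas phase and the conductor-like model of acetonitrile the two barriers move by +0.5 kcal/mol (the nitro member) and 0.0 kcal/mol (the 2-furyl member); with its sign, as the 2-furyl member's barrier less the nitro member's, the gap reads +1.6 kcal/mol and then +1.1 kcal/mol: a move of 0.5 kcal/mol.

Over 132 counted pairs, made of 107 reactions of this class, the median size of a barrier's move is 0.1 kcal/mol, that of a gap's move 0.2 kcal/mol; 0.5 kcal/mol or less is the move of eight gaps in ten; 98 of the pairs have a gap that is called in the gas phase: in the conductor-like model of acetonitrile the order is kept in 95 of these, turned round in none and too close to call in 3; this pair is among those counted.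

Turning to a further pair of the class, what the gap is in the gas phase serves as the estimate in the conductor-like model of acetonitrile, and eight of ten stay within 0.5 kcal/mol of that; a single barrier moves no further here than a gap: 0.1 kcal/mol in the median against 0.2 kcal/mol; what is counted is what the change of medium does to a pair's gap, not the error of the continuum model.

With 0.5 kcal/mol, the move of this pair's gap lies within the allowance of 0.5 kcal/mol; and the order stands: the lower barrier is the nitro member's in the gas phase and in the conductor-like model of acetonitrile.

How often such an estimate holds was counted on some computed cases of the class; for further cases it may hold less often.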